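`C[Si](C)(C)/[C:5]([CH3:1])=[CH:2]/[CH:7]=[O:8]`

H1-O8 is the bond to make and H1-C1 the bond to break in `C[Si](C)(C)/[C:5]([CH3:1])=[CH:2]/[CH:7]=[O:8]>>C[Si](C)(C)[C:5](=[CH2:1])/[CH:2]=[CH:7]\[OH:8]`. The step drawn here, read from left to right, is a [1,5] sigmatropic shift of hydrogen from a methyl group, cis to the carbonyl group, to the oxygen of an enone or enal, giving a dienol. One molecule stands on each side of the arrow. The molecule on the left is an enal: C7 is the aldehyde carbon, double-bonded to O8 and joined to C2, and C2 is double-bonded to C5. C1 is the methyl carbon on C5, and H1 is one of its hydrogens. A trimethylsilyl group also sits on C5. The molecule on the right is a dienol, in which O8 is a hydroxyl oxygen bearing the former H1 and C1 is a methylene end. C1-C5 rises to a double bond, and C2-C7 rises to a double bond. C5-C2 drops to a single bond, and C7-O8 drops to a single bond. As drawn in the dienol, O8 and C5 are cis across C2-C7. The class is one in which one molecule becomes another; both reaction energies are taken between the reactant and the product, each at its lowest located minimum, the reactant side's energy being taken off the product side's; geometries, harmonic frequencies and energies are all computed at B3LYP-D3(BJ)/def2-SVP in the gas phase. This step's reaction energy is 9.5 kcal/mol in electronic energy and 10.3 kcal/mol with zero-point energy: a correction of +0.8 kcal/mol. Zero-point energy is what vibrations hold even at absolute zero; no molecule is gained or lost here, so the correction reflects stiffer or softer vibrations, not more or fewer of them. For the 14,077 computed steps of whatever class in which one molecule becomes another, the largest with 26 non-hydrogen atoms, the middle one of the corrections is 0.0 kcal/mol; four in five stay between -0.9 kcal/mol and +1.8 kcal/mol; without a class to go by, the estimate is the electronic reaction energy itself, give or take 1.8 kcal/mol. Within the class, over 153 counted steps, the correction has its median at +0.8 kcal/mol; +0.5 kcal/mol to +1.0 kcal/mol holds four of five; this step lies inside that range. The class's rule gives a further step's reaction energy with zero-point energy as its electronic reaction energy plus 0.8 kcal/mol, give or take 0.3 kcal/mol (how far that range reaches from its median); the margins told here describe the correction's spread, not the reaction energy's accuracy. This step by the coarser rule: 9.5 kcal/mol unchanged, against 10.3 kcal/mol from the calculation, a gap of 0.8 kcal/mol, inside that rule's margin of 1.8 kcal/mol. The class's rule on this step: 9.5 kcal/mol plus 0.8 kcal/mol gives 10.3 kcal/mol, which is the computed value to the tenth; the nearer estimate is the class's.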